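Start at the reactant end of the path, where every bond still stands as drawn in the ketone on the left: `C[B:7](C)[CH2:2][C:4](c1cccc(F)c1)=[O:6]>>C[B:7](C)[O:6][C:4](c1cccc(F)c1)=[CH2:2]`. As drawn, from left to right, this step is a 1,3-shift of boron from carbon to oxygen in an alpha-boryl ketone.

Read the left-hand structure the way you would read it on a reaction scheme, atom by atom. B7 is a boron with three carbon neighbours: two methyl groups and the methylene carbon C2. C2 carries two hydrogens and links B7 to C4. C4 is the ketone carbon, and it bears three things: C2, the doubly bonded oxygen O6, and a phenyl ring with a fluorine meta to the point of attachment. O6 has C4 as its one neighbour. The drawing holds no formal charge, and one neutral molecule goes in and one neutral molecule comes out, with no second reactant.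

Now the right-hand structure. B7 has kept both methyl groups, and its third neighbour is now O6 in place of C2. O6 has two neighbours, B7 and C4. C4 still bears the fluorinated aryl ring, and it is doubly bonded to C2, which is now a methylene end carrying its two hydrogens.

Put the two drawings side by side and four bonds need attention. B7-O6 forms. B7-C2 breaks. C2-C4 rises to a double bond. C4-O6 drops to a single bond. That makes one bond formed and one broken, with two more changing order between them.

Everything else stays put. The two hydrogens on C2 remain on C2, the two methyl groups remain on B7, and the aryl ring remains on C4 with its fluorine in the same meta position. The chain of C2, C4 and O6 stays connected in the same order from one side of the arrow to the other, so the boron is the one group that changes its place, travelling from the carbon end of that chain to the oxygen end. The reacting atoms are these four: B7, C2, C4 and O6.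

A bond's progress is the share made of its change in Wiberg bond order from end to end of the path; the energies, electronic, in the gas phase, at B3LYP-D3(BJ)/def2-SVP, count from the minimum at the reactant end of the path. The step has a barrier of 8.2 kcal/mol and a reaction energy of -18.3 kcal/mol. At the saddle point B7-O6 measures 1.56 Å (bond order 0.72) and B7-C2 measures 1.89 Å (bond order 0.54). The 32 steps of its class, computed alike, have a median of 52% for how far the two forming and breaking bonds have come at the saddle point, and eight of ten lie between 50% and 54%; here it is 51% on the mean: this step lies at the lower edge of that span, within a point of its end. Of these steps the half with a reaction energy of -14.0 kcal/mol or under has its saddle points at a median of 51%, the other half at 52%: within a point of each other: in this class the two halves do not part; this step is of the more downhill half. The 116 classes computed alike, cut in three by their median reaction energies: in the most downhill third (-107.7 kcal/mol to -31.9 kcal/mol) the classes' saddle points lie at a median of 27%, in the middle third at 40%, in the third at the uphill end (-6.0 kcal/mol to +37.8 kcal/mol) at 51%; this step's class, at -14.0 kcal/mol, is of the middle third; for related steps textbooks know this direction, the more downhill the earlier the saddle point, as the Hammond postulate. Eight of ten or more of the steps of this step's class keep within 2 points of its median; allow for as much on a next step of the class.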